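Start with the two molecules as drawn. In `O=S(=O)(c1ccccc1)[CH:2]=[N+:6]=[N-:9]`, C2 carries a hydrogen and the phenylsulfonyl group and is double-bonded to N6. N6 bears a formal positive charge, and its neighbour N9 a formal negative one. In `CO[C:7]#[CH:4]`, C7 carries the methoxy group, C4 carries a hydrogen, and a triple bond joins the two.

What must happen to these atoms? C2 and N9 are the two ends of the three-atom chain, and C4 and C7 are the two ends of the triple bond. Each end of the chain takes one carbon of the triple bond, two new bonds form, and a ring of five atoms closes. On both paths C2-N6 drops to a single bond and C4-C7 drops to a double bond.

Which end goes to which carbon? There are two ways. One is `O=S(=O)(c1ccccc1)[CH:2]=[N+:6]=[N-:9].CO[C:7]#[CH:4]>>CO[C:7]1=[CH:4][C@H:2](S(=O)(=O)c2ccccc2)[N:6]=[N:9]1`. Here C2-C4 forms and N9-C7 forms, and the methoxy group stands on the ring carbon bonded to N9 in `COC1=C[C@H](S(=O)(=O)c2ccccc2)N=N1`. The other is `O=S(=O)(c1ccccc1)[CH:2]=[N+:6]=[N-:9].CO[C:7]#[CH:4]>>CO[C:7]1=[CH:4][N:9]=[N:6][C@H:2]1S(=O)(=O)c1ccccc1`. Here C2-C7 forms and N9-C4 forms, and in `COC1=CN=N[C@H]1S(=O)(=O)c1ccccc1` the methoxy carbon is bonded directly to the carbon that bears the sulfonyl group. Two questions are open: how high is the barrier on each path, and what differs between the two transition states?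

How far have the new bonds come at each transition state? Both transition states hold the reacting atoms in a ring of five atoms. For the bonds and atoms below, the charges are IAO charges and the bond orders are of Wiberg's kind, in the IAO basis, at B3LYP-D3(BJ)/def2-SVP. On the first path, C2-C4 has made 27% of its change in bond order at the transition state of the substituted carbon at nitrogen path, and N9-C7 has made 19% of its change in bond order.

And on the second path? C2-C7 has made 29% of its change in bond order at the transition state of the substituted carbon at carbon path, and N9-C4 has made 21% of its change in bond order. For the position of the two saddle points along their paths, the transition state is early in both paths.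

How high are the barriers? The two paths start from the same pair of molecules, and for all the energies here the level is ωB97M-V/def2-TZVP//B3LYP-D3(BJ)/def2-SVP in the gas phase and the energies are given in electronic energy, unless something else is named; a barrier is counted from the separated molecules. From the substituted carbon at carbon path to the substituted carbon at nitrogen path the barrier in electronic energy above the separated molecules at ωB97M-V/def2-TZVP//B3LYP-D3(BJ)/def2-SVP in the gas phase goes up by 2.5 kcal/mol, from 16.4 kcal/mol to 18.9 kcal/mol. That gap gives the verdict of the calculation: the substituted carbon at carbon path is favoured over the substituted carbon at nitrogen path, of the paths computed.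

How do the barriers read at the method used for the structures? Here the computed values give a second pair: the barrier in electronic energy above the separated molecules at B3LYP-D3(BJ)/def2-SVP in the gas phase on the substituted carbon at carbon path, 11.0 kcal/mol, and that on the substituted carbon at nitrogen path, 11.8 kcal/mol, are about the same.

And the two ring products? The reaction energy in electronic energy between the separate, relaxed molecules of the two sides at ωB97M-V/def2-TZVP//B3LYP-D3(BJ)/def2-SVP in the gas phase on the substituted carbon at nitrogen path, -66.0 kcal/mol, is lower than that on the substituted carbon at carbon path, -63.9 kcal/mol.

What differs in the charges at the two transition states? Take the carbon that bears the sulfonyl group. The charge on C2 at the transition state of the substituted carbon at carbon path, -0.38 e, is more negative than that at the transition state of the substituted carbon at nitrogen path, -0.35 e.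

What do the two carbons of the triple bond carry? The structure on the first path shows a charge of -0.32 e on C4 at the transition state of the substituted carbon at nitrogen path and a charge of 0.11 e on C7. The structure on the second path shows a charge of -0.35 e on C4 at the transition state of the substituted carbon at carbon path and a charge of 0.13 e on C7.

And the end of the chain, the atom that started with the formal negative charge? The charge on N9 at the transition state of the substituted carbon at nitrogen path, -0.11 e, is more negative than that at the transition state of the substituted carbon at carbon path, -0.05 e.

Does the barrier go along with the charge on N9 at the transition state?

In this pair the lower barrier in electronic energy above the separated molecules at ωB97M-V/def2-TZVP//B3LYP-D3(BJ)/def2-SVP in the gas phase goes with the less negative charge on N9 at the transition state.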